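`C[C:1](C)([C:3]#[CH:7])[O:9][CH:6]=[CH2:5]`

C1 carries two methyl groups and stands between O9 and the alkyne carbon C3. The triple bond C3-C7 ends in a hydrogen on C7. On its other side O9 is bound to C6, the inner carbon of a vinyl group whose outer end is the methylene carbon C5.

The reaction as drawn is `C[C:1](C)([C:3]#[CH:7])[O:9][CH:6]=[CH2:5]>>C[C:1](C)=[C:3]=[CH:7][CH2:5][CH:6]=[O:9]`. The step drawn here, read from left to right, is a propargyl Claisen-type [3,3]-sigmatropic rearrangement to an allene. The new bond C5-C7 forms and O9-C1 breaks. In the drawing, C6-O9 rises to a double bond and C5-C6 drops to a single bond, while C1-C3 rises to a double bond and the triple bond C3-C7 becomes a double bond. The six atoms C1, C3, C7, C5, C6 and O9 make up the ring of the transition state.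

The forecaster reasoned that a thermally allowed pericyclic shift would pass through one transition state with no intermediate, so the path should run in a single stage. The two methyl groups should stabilise positive charge building on C1, so stretching O9-C1 should come comparatively easily. The forecaster expected the breaking of O9-C1 to lead along the path and the closing of C5-C7 to lag. An alkyne and an enol ether going over to an allene and a carbonyl group should release energy, which should place the transition state on the reactant side. The forecaster reasoned that the need to bring C5 close to C7 would keep it from being very early, and it concluded that the transition state would be central. The tertiary centre should lower the cost of bond breaking, and the forecaster judged the height of the barrier with that in mind.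

For what comes next, unless the sentence names something else, read every energy as electronic energy at B3LYP-D3(BJ)/def2-SVP in the gas phase and every barrier as measured from the minimum at the reactant end of the path. Bond orders are Wiberg bond orders in the IAO basis. The bonds to look at are C5-C7 and O9-C1: at 3% of the stretch of the path in which the bonds change, the electronic energy at B3LYP-D3(BJ)/def2-SVP in the gas phase is 13.2 kcal/mol above the minimum at the reactant end of the path, with C5-C7 at 2.72 Å (bond order 0.04), O9-C1 at 1.49 Å (0.84).

Where does the transition state lie? The transition state is reached at 40% of the stretch of the path in which the bonds change. The blind forecast that the transition state would be central does not hold: at the transition state the two forming and breaking bonds stand, on average, at 38% of their change in bond order; under 40% counts as early and over 60% as late, so it is early; the per cent of the stretch measures something else, the place on the way.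

How high is the saddle point? The calculation gives a barrier of 29.8 kcal/mol at ωB97M-V/def2-TZVP//B3LYP-D3(BJ)/def2-SVP in the gas phase, in electronic energy, above the minimum at the reactant end of the path. The climb along the path itself comes out as a barrier of 23.7 kcal/mol at B3LYP-D3(BJ)/def2-SVP in the gas phase, in electronic energy, above the minimum at the reactant end of the path. The blind forecast of 27.0 kcal/mol for the barrier in electronic energy above the minimum at the reactant end of the path at B3LYP-D3(BJ)/def2-SVP in the gas phase lies 3.3 kcal/mol over the calculated value.

Do the two bonds change together or one after the other? The blind forecast that O9-C1 would change before C5-C7 along the path stays open: the calculation does not settle it.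

How many stages does the path have? The forecast that the path would run in one stage holds: the path has a single stage.

Turn again to C5-C7 and O9-C1: at 99% of the stretch of the path in which the bonds change, the electronic energy at B3LYP-D3(BJ)/def2-SVP in the gas phase is 9.6 kcal/mol below the minimum at the reactant end of the path, with C5-C7 at 1.57 Å (bond order 0.93), O9-C1 at 2.37 Å (0.03).

The path goes on beyond the point at 99% of that stretch: the energy there is still 14.5 kcal/mol above the minimum at the product end of the path. The step as a whole has a reaction energy of -24.1 kcal/mol at B3LYP-D3(BJ)/def2-SVP in the gas phase, in electronic energy, between the minima at the two ends of the path.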